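What could the forecaster see, and what not? It saw two drawn molecules, the list of bonds that change and the method to be used; it saw no energy, no distance and no bond order. The drawn reaction is `CC[C:9](C)=[N+:6]=[N-:5].COC(=O)[CH:1]=[CH2:7]>>CC[C@:9]1(C)[N:6]=[N:5][C@@H:1](C(=O)OC)[CH2:7]1`, and partner A is `CC[C:9](C)=[N+:6]=[N-:5]`, which bears N5, N6 and C9, and partner B is `[CH2:7]=[CH:1]C(=O)OC`, which bears C1 and C7. Read off the drawing, C9-C7 forms and N5-C1 forms, so a ring of five atoms closes in the product, with the ester group on C1 and the ethyl and methyl groups on C9.

The forecaster reasoned that C9 would be the end of its molecule that pushes electrons toward the other molecule. It thought that the ester group should leave C7 as the site most ready to take them. The forecaster concluded that the carbon-carbon contact should be tighter at the saddle point than the contact of N5 with C1. It expected both distances to be still long, and it expected a saddle point that comes early on the way. On the barrier, the forecaster argued that the electronic match should be good. It assumed that building the quaternary centre at C9 would cost something, and it assumed that joining two free molecules into one would add a free-energy penalty.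

What has to be known first is the geometry of the saddle point. Is it a true one? The optimised structure has a single imaginary frequency of 363i cm-1. How close have the two carbon atoms come? The same structure shows a C9-C7 distance of 2.17 Å at the transition state. The forecast of 2.24 Å for C9-C7 came out 0.07 Å too long, which counts as a hit. The other contact, at the nitrogen end, is an N5-C1 distance of 2.46 Å. On that distance, the forecast of 2.62 Å for N5-C1 came out 0.16 Å too long.

A distance alone does not tell how much bond there is, and that calls for a definition: charges are IAO charges and bond orders are Wiberg bond orders in the IAO basis, at B3LYP-D3(BJ)/def2-SVP. By this count, C9-C7 has covered 37% of the way to its product bond order at the transition state, and N5-C1 has covered 21% of the way to its product bond order. As a mean, the two forming bonds have made 29% of their change in bond order on average. Where on the path does that place the saddle point? The blind forecast that the transition state would be early holds: the transition state is early.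

What does it cost each molecule to reach this geometry? An energy needs its convention before it means anything: the level is B3LYP-D3(BJ)/def2-TZVP//B3LYP-D3(BJ)/def2-SVP in the gas phase and the energies are given in free energy (harmonic, 1 M), unless something else is named; a barrier is counted from the separated molecules. Splitting the electronic barrier into its parts, the 13.8 kcal/mol of electronic energy to distort partner A, the 6.3 kcal/mol of electronic energy to distort partner B and the electronic interaction energy of -19.7 kcal/mol between them add up to the barrier of 0.4 kcal/mol in electronic energy above the separated molecules at B3LYP-D3(BJ)/def2-SVP in the gas phase.

How high does the free-energy barrier stand, and how firmly does the value hold against the choice of method? In the calculation, with the saddle point and the minima on both sides kept as optimised at B3LYP-D3(BJ)/def2-SVP, the barrier in free energy (harmonic, 1 M) above the separated molecules in the gas phase comes to 13.6 kcal/mol at B3LYP-D3(BJ)/def2-SVP, 12.8 kcal/mol at B3LYP-D3(BJ)/6-31G(d), 18.2 kcal/mol at M06-2X/def2-TZVP, 14.8 kcal/mol at PBE0-D3(BJ)/def2-TZVP and 16.3 kcal/mol at B3LYP-D3(BJ)/def2-TZVP. Against the last of these values, the blind forecast of 22.0 kcal/mol for the barrier in free energy (harmonic, 1 M) above the separated molecules at B3LYP-D3(BJ)/def2-TZVP//B3LYP-D3(BJ)/def2-SVP in the gas phase came out 5.7 kcal/mol too high.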